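Look at the left side of `CCC/[CH:1]=[CH:9]/[CH2:8][N+:3](C)(C)[O-:4]>>CCC[C@H:1]([CH:9]=[CH2:8])[O:4][N:3](C)C`. Nitrogen N3 carries two methyl groups, the oxygen O4 and the methylene carbon C8, and it bears the formal positive charge while O4 bears the formal negative one. C8 is joined to C9, C9 is double-bonded to C1, and C1 carries a propyl chain and one hydrogen. On the right side, O4 stays on N3 and sits on C1 as well, N3 keeps its two methyl groups, and C9 and C8 end the chain as a vinyl group. C1 has become a stereocentre.

As drawn, from left to right, this step is a [2,3]-Meisenheimer rearrangement of an allylic amine oxide. C1-O4 forms and C8-N3 breaks, while C1-C9 drops to a single bond and C9-C8 rises to a double bond.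

The forecaster pictured one cyclic transition state running through O4, N3, C8, C9 and C1. It reasoned that closing this cycle should demand little of the molecule. The forecaster reasoned that a carbon-nitrogen bond should be traded for a stronger carbon-oxygen bond. It argued that separated charges should be costly and that a neutral product should be rid of that cost. It expected the moved double bond to lose one alkyl group and change little else. The step should then run strongly downhill.

From here on, what follows is electronic energy at ωB97M-V/def2-TZVP on geometries from B3LYP-D3(BJ)/def2-SVP in the gas phase, with each barrier counted from the reactant at its lowest located minimum, wherever nothing else is named. In the calculation, the step faces a barrier that comes to 19.8 kcal/mol above the reactant at its lowest located minimum, in electronic energy at ωB97M-V/def2-TZVP//B3LYP-D3(BJ)/def2-SVP in the gas phase. As to the height of the climb, the blind forecast of 22.0 kcal/mol for the barrier in electronic energy above the reactant at its lowest located minimum at ωB97M-V/def2-TZVP//B3LYP-D3(BJ)/def2-SVP in the gas phase came out 2.2 kcal/mol too high.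

Next comes a barrier that comes to 17.9 kcal/mol above the reactant at its lowest located minimum, in electronic energy with zero-point energy at ωB97M-V/def2-TZVP//B3LYP-D3(BJ)/def2-SVP in the gas phase. The following rung is a barrier that comes to 17.9 kcal/mol above the reactant at its lowest located minimum, in enthalpy at ωB97M-V/def2-TZVP//B3LYP-D3(BJ)/def2-SVP in the gas phase. The figure that goes into a rate is the cost of reaching the saddle point with heat and disorder both counted. On the free-energy side stands a barrier that comes to 17.7 kcal/mol above the reactant at its lowest located minimum, in free energy (harmonic, 1 atm) at ωB97M-V/def2-TZVP//B3LYP-D3(BJ)/def2-SVP in the gas phase. A switch of standard state gives a barrier that comes to 17.7 kcal/mol above the reactant at its lowest located minimum, in free energy (harmonic, 1 M) at ωB97M-V/def2-TZVP//B3LYP-D3(BJ)/def2-SVP in the gas phase. Treating the low modes another way gives a barrier that comes to 17.8 kcal/mol above the reactant at its lowest located minimum, in free energy (low modes after Grimme, 1 atm) at ωB97M-V/def2-TZVP//B3LYP-D3(BJ)/def2-SVP in the gas phase. With that treatment, the other standard state gives a barrier that comes to 17.8 kcal/mol above the reactant at its lowest located minimum, in free energy (low modes after Grimme, 1 M) at ωB97M-V/def2-TZVP//B3LYP-D3(BJ)/def2-SVP in the gas phase.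

The path ends with a reaction energy that comes to -12.3 kcal/mol between the minima at the two ends of the path, in electronic energy at ωB97M-V/def2-TZVP//B3LYP-D3(BJ)/def2-SVP in the gas phase. The step as a whole has a reaction energy that comes to -14.0 kcal/mol between the reactant and the product, each at its lowest located minimum, in electronic energy at ωB97M-V/def2-TZVP//B3LYP-D3(BJ)/def2-SVP in the gas phase. A further figure is a reaction energy that comes to -15.2 kcal/mol between the minima at the two ends of the path, in electronic energy at B3LYP-D3(BJ)/def2-SVP in the gas phase. The blind forecast of -28.0 kcal/mol for the reaction energy in electronic energy between the reactant and the product, each at its lowest located minimum at ωB97M-V/def2-TZVP//B3LYP-D3(BJ)/def2-SVP in the gas phase came out 14.0 kcal/mol too low.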